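The bonds to make in `C/[N:3]=[N+:1](\C)[N-:2]c1ccc(Br)cc1.FC(F)(F)[C:5]#[CH:6]>>C[N:3]1[N:1](C)[N:2](c2ccc(Br)cc2)[CH:6]=[C:5]1C(F)(F)F` are N3-C5 and N2-C6. No bond has to break outright. N3-N1 drops to a single bond, and C5-C6 goes from a triple bond to a double bond.

Now to see which end goes where. In `C/[N:3]=[N+:1](\C)[N-:2]c1ccc(Br)cc1`, N3 carries a methyl group, N1 carries the other methyl group and the positive charge, and N2 carries the negative charge and the bromophenyl ring. In `[CH:6]#[C:5]C(F)(F)F`, C5 bears the trifluoromethyl group and C6 bears the hydrogen. The methyl-bearing N3 ends up on the carbon with the trifluoromethyl group, and the aryl nitrogen N2 ends up on the carbon with the hydrogen. The product, `C[N:3]1[C:5](C(F)(F)F)=[CH:6][N:2](c2ccc(Br)cc2)[N:1]1C`, has a ring of five atoms: N3, N1, N2, C6 and C5.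

As drawn, from left to right, this step is a 1,3-dipolar cycloaddition of an azimine to an alkyne.

The saddle point and the minima on both sides were optimised at B3LYP-D3(BJ)/def2-SVP, and at that saddle point the reacting atoms form a ring of five atoms. Every other level here is a single point on those geometries. Three things are open for anyone planning this reaction. How high is the pass from the two separate molecules? How much energy lies between the starting pair and the ring? And how far does each answer differ from level to level?

What follows is electronic energy at B3LYP-D3(BJ)/def2-SVP in the gas phase wherever nothing else is named, with each barrier counted from the separated molecules. For the pass, the calculation finds a 7.2 kcal/mol barrier in electronic energy above the separated molecules at B3LYP-D3(BJ)/def2-SVP in the gas phase. Between the starting pair and the ring stands a reaction energy in electronic energy between the separate, relaxed molecules of the two sides at B3LYP-D3(BJ)/def2-SVP in the gas phase that comes to -62.7 kcal/mol.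

Take the basis set next, with the functional unchanged. That single point gives a 12.1 kcal/mol barrier in electronic energy above the separated molecules at B3LYP-D3(BJ)/def2-TZVP//B3LYP-D3(BJ)/def2-SVP in the gas phase. For the whole step it has a reaction energy in electronic energy between the separate, relaxed molecules of the two sides at B3LYP-D3(BJ)/def2-TZVP//B3LYP-D3(BJ)/def2-SVP in the gas phase that comes to -53.6 kcal/mol. Set beside the opening figure, going from B3LYP-D3(BJ)/def2-SVP to B3LYP-D3(BJ)/def2-TZVP//B3LYP-D3(BJ)/def2-SVP, in electronic energy in the gas phase, raises the barrier, counted from the separated molecules, by 4.9 kcal/mol.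

Now the basis set stays and the functional changes. This single point has a 6.0 kcal/mol barrier in electronic energy above the separated molecules at PBE0-D3(BJ)/def2-SVP//B3LYP-D3(BJ)/def2-SVP in the gas phase. The whole step stands at a reaction energy in electronic energy between the separate, relaxed molecules of the two sides at PBE0-D3(BJ)/def2-SVP//B3LYP-D3(BJ)/def2-SVP in the gas phase that comes to -71.1 kcal/mol. Again beside the opening figure, going from B3LYP-D3(BJ)/def2-SVP to PBE0-D3(BJ)/def2-SVP//B3LYP-D3(BJ)/def2-SVP, in electronic energy in the gas phase, lowers the barrier, counted from the separated molecules, by 1.2 kcal/mol.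

The last level differs from the geometry's own in both functional and basis set. Here the computed pass is a 10.9 kcal/mol barrier in electronic energy above the separated molecules at ωB97M-V/def2-TZVP//B3LYP-D3(BJ)/def2-SVP in the gas phase. For the whole step there is a reaction energy in electronic energy between the separate, relaxed molecules of the two sides at ωB97M-V/def2-TZVP//B3LYP-D3(BJ)/def2-SVP in the gas phase that comes to -63.1 kcal/mol. Once more beside the opening figure, going from B3LYP-D3(BJ)/def2-SVP to ωB97M-V/def2-TZVP//B3LYP-D3(BJ)/def2-SVP, in electronic energy in the gas phase, raises the barrier, counted from the separated molecules, by 3.7 kcal/mol.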